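Which bonds have to be made and broken, atom by atom, in `[CH2:2]=[O+:1][O-:8].O=[N+]([O-])/[CH:9]=[CH:4]/C1CC1>>O=[N+]([O-])[C@@H:9]1[CH2:2][O:1][O:8][C@H:4]1C1CC1`?

The step drawn here, read from left to right, is a 1,3-dipolar cycloaddition of a carbonyl oxide to an alkene.

Two new bonds are made, C2-C9 and O8-C4, and each of them joins one molecule of the left side to the other. No bond is lost outright in the drawing: C2-O1 drops to a single bond, and C9-C4 drops to a single bond. Now take the molecules in turn. The carbonyl oxide `[CH2:2]=[O+:1][O-:8]` is a chain of three heavy atoms: the methylene carbon C2, the middle oxygen O1 with a formal positive charge, and the end oxygen O8 with a formal negative charge. The alkene `O=[N+]([O-])/[CH:9]=[CH:4]/C1CC1` has C9 and C4 as its two double-bonded carbons. C9 bears a nitro group and one hydrogen, C4 bears a cyclopropyl group and one hydrogen, and the two groups are drawn trans across the double bond. The right side is a single molecule, `O=[N+]([O-])[C@@H:9]1[CH2:2][O:1][O:8][C@H:4]1C1CC1`, with a five-membered ring that runs C9, C2, O1, O8, C4 and back to C9. O1 and O8 carry no formal charge in that ring. C9 and C4 are drawn there as stereocentres, each with its configuration given.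

Reaction energies are differences between the separate, relaxed molecules of the two sides; both levels are run on one set of geometries, from B3LYP-D3(BJ)/def2-SVP; electronic energies in the gas phase are used throughout.

This step's reaction energy reads -64.7 kcal/mol at B3LYP-D3(BJ)/def2-SVP and -68.9 kcal/mol at ωB97M-V/def2-TZVP; the shift is -4.2 kcal/mol.

For this class (241 counted steps), the same change of level shifts the reaction energy by -4.2 kcal/mol in the median, by -5.1 kcal/mol to -3.0 kcal/mol in eight of ten; among those counted, this step lies inside that span.

Given a further step of the class, the reaction energy at ωB97M-V/def2-TZVP is estimated as the one at B3LYP-D3(BJ)/def2-SVP less 4.2 kcal/mol; 1.2 kcal/mol is the margin, as far as that span reaches from the median; what the margin covers is the shift's spread among the counted steps, not the error of either level.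

On this step -64.7 kcal/mol less 4.2 kcal/mol gives -68.9 kcal/mol, which is the value computed at ωB97M-V/def2-TZVP to the tenth.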